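A forecaster seeing only the structures would look at once to the lactone bridge across the six-membered ring. The step as drawn is `C[Si](C)(C)[C:8]1=[CH:9][C@@H:3]2[O:7][C:4](=O)[C@H:5]1[CH:2]=[C:10]2Br>>C[Si](C)(C)[c:8]1[cH:9][cH:3][c:10](Br)[cH:2][cH:5]1.O=[C:4]=[O:7]`. As drawn, from left to right, this step is a retro-Diels-Alder loss of carbon dioxide from the bicyclic adduct of a 2-pyrone and an alkyne.

C3 and C5 are the two bridgehead carbons. C3 is bonded to O7, C5 is bonded to the carbonyl carbon C4, and O7 and C4 are bonded to each other, so the bridge is two atoms long. The six-membered ring holds two drawn double bonds, C8-C9 and C2-C10, with the trimethylsilyl group on C8 and the bromine on C10. The bonds that break as drawn are C3-O7 and C5-C4. The bridge leaves as carbon dioxide, and the six ring carbons remain as the benzene ring of the product.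

The forecaster reasoned that both bridge bonds would loosen in one asynchronous event. It argued that the new ring and the very stable small molecule would make the step strongly exothermic. A strongly exothermic fragmentation should have a transition state resembling the reactant. The ring would then be only partly flattened, and the bridge bonds would be stretched without being severed. The forecaster argued that the step would still need a push because two sigma bonds must loosen at once. The silyl group and the bromine should help to spread developing charge, and they should lower the barrier a little. The two bridge bonds were not expected to behave alike. The forecaster pictured the polar carbon-oxygen bond as the one stretched further, since O7 could carry negative charge while C4 would take on the linear character of carbon dioxide. The carbon-carbon bond at C5 would lag and would keep appreciable bonding. The forecaster concluded with a figure for the barrier and a length for each bridge bond, and it judged the transition state to be early.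

For the energies, unless something else is named, an energy here is an electronic energy at ωB97M-V/def2-TZVP on geometries from B3LYP-D3(BJ)/def2-SVP in the gas phase, and a barrier is counted from the minimum at the reactant end of the path. The climb from the bicyclic lactone to the saddle point comes out as a barrier of 20.4 kcal/mol in electronic energy above the minimum at the reactant end of the path at ωB97M-V/def2-TZVP//B3LYP-D3(BJ)/def2-SVP in the gas phase. The blind forecast of 30.0 kcal/mol for the barrier in electronic energy above the minimum at the reactant end of the path at ωB97M-V/def2-TZVP//B3LYP-D3(BJ)/def2-SVP in the gas phase came out 9.6 kcal/mol too high. The step as a whole carries a reaction energy of -45.3 kcal/mol in electronic energy between the minima at the two ends of the path at ωB97M-V/def2-TZVP//B3LYP-D3(BJ)/def2-SVP in the gas phase.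

The geometry comes next, bond by bond. The carbon-carbon bridge bond appears in the optimised structures as C5-C4 measuring 1.54 Å at the reactant end of the path and C5-C4 measuring 1.74 Å at the transition state. The forecast of 1.95 Å for C5-C4 came out 0.21 Å too long. The carbon-oxygen bridge bond appears in the same structures as C3-O7 measuring 1.46 Å at the reactant end of the path and C3-O7 measuring 1.94 Å at the transition state. The forecast of 2.25 Å for C3-O7 came out 0.31 Å too long.

The electronic structure of the saddle point gives a second view of the same bonds, and charges are IAO charges and bond orders are Wiberg bond orders in the IAO basis, at B3LYP-D3(BJ)/def2-SVP. The two breaking bonds stand at a bond order of 0.66 for C5-C4 at the transition state and a bond order of 0.44 for C3-O7. Within the bridge, the calculation has a bond order of 1.41 for O7-C4. Around the six-membered ring, the bonds at the bridgeheads carry a bond order of 1.08 for C5-C8, a bond order of 1.10 for C5-C2 and a bond order of 1.17 for C9-C3. The remaining ring bonds on the list carry a bond order of 1.16 for C3-C10, a bond order of 1.68 for C8-C9 and a bond order of 1.67 for C2-C10.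

How far the bridge bonds have come is the next question. C5-C4 has made 28% of its change in bond order, and C3-O7 has made 51% of its change in bond order. The two breaking bonds have made 39% of their change in bond order on average. At the transition state, C3-O7 is further along than C5-C4. Along the path C5-C4 lags behind C3-O7. The saddle point has a synchronicity of 0.71 at the transition state. The path has a single stage. On the look of the saddle point, the blind forecast that the transition state would be early holds: this is an early transition state.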